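`CC[C@@:3]1(C2CCCC2)[CH2:6][C:2](=O)[O:8]1>>CC[C:3](C1CCCC1)=[CH2:6].O=[C:2]=[O:8]`

`CC[C@:3]1(C(F)(F)F)[CH2:6][C:2](=O)[O:8]1>>CC[C:3](C(F)(F)F)=[CH2:6].O=[C:2]=[O:8]`

Read from left to right, both reactions drawn here are of one class: each is a loss of carbon dioxide from a beta-lactone ([2+2] cycloreversion to an alkene).

What stays the same in the cyclopentyl member and the trifluoromethyl member is the core: a four-membered lactone ring with an ethyl group on its one saturated carbon that carries no hydrogen. Ring order: C3, C6, C2, O8, then back to C3. C2 is the carbonyl carbon, with its second oxygen outside the ring, and C6 is the ring methylene between C2 and C3. C3 is bonded to O8, C6, the ethyl group and the group that differs.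

Same bond changes in both: C6-C2 breaks and C3-O8 breaks, and the ring comes apart into two molecules. C6-C3 rises to a double bond, and so does O8-C2.

The one change is the group on C3, so it sits directly on a reacting atom. The cyclopentyl member has a cyclopentyl group there. That group is a saturated five-membered carbon ring, attached through one of its ring carbons. The trifluoromethyl member has a trifluoromethyl group there: one carbon carrying three fluorines.

Products: each member gives an alkene with C6 as its methylene end, and C3 keeps the ethyl group and the member's own group. The other product is carbon dioxide, made of C2, O8 and the former carbonyl oxygen.

One set of geometries, from the gas phase, serves both media; every barrier below is an electronic energy at B3LYP-D3(BJ)/def2-SVP; the two barriers have the same kind of zero: the reactant at its lowest located minimum; gaps of 1.0 kcal/mol or less are left uncalled.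

For the cyclopentyl member the barrier in the gas phase is 31.9 kcal/mol, for the trifluoromethyl member it is 39.3 kcal/mol: the cyclopentyl member has the lower barrier, by 7.4 kcal/mol.

The cyclopentyl member's barrier stands at 29.7 kcal/mol and the trifluoromethyl member's at 38.5 kcal/mol in a conductor-like polarizable continuum model of toluene; the gap is 8.8 kcal/mol, and the lower barrier is the cyclopentyl member's.

The cyclopentyl member's barrier moves by -2.2 kcal/mol from the gas phase to the conductor-like model of toluene, the trifluoromethyl member's by -0.8 kcal/mol; taken as the trifluoromethyl member's barrier less the cyclopentyl member's, the gap is +7.4 kcal/mol in the gas phase and +8.8 kcal/mol in the conductor-like model of toluene, a move of 1.4 kcal/mol.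

With 196 pairs of 106 reactions of this class counted, a gap moves by 0.8 kcal/mol in the median where a barrier moves by 2.2 kcal/mol (sizes alone), and by 1.6 kcal/mol or less in eight pairs of ten; the order that is called in the gas phase, in 151 pairs, stands in the conductor-like model of toluene in 145, is turned round in none and is too close to call in 6; this pair is among those counted.

As for a further pair of this class, the gap in the conductor-like model of toluene is usually found within 1.6 kcal/mol of the gap in the gas phase; the barriers themselves move at least twice as far: 2.2 kcal/mol in the median against 0.8 kcal/mol; these numbers leave aside how near the continuum model comes to the truth.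

For this pair the gap's move is 1.4 kcal/mol: within the 1.6 kcal/mol that covers eight cases of ten; the cyclopentyl member has the lower barrier in the gas phase and in the conductor-like model of toluene alike: the order holds.

How often such an estimate holds was counted on some computed cases of the class; for further cases it may hold less often.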